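The bonds to be made and broken, called by their atom labels, can be read from this drawing: `CC[CH-:8][N+:5](C)(C)[CH2:6][CH3:2]>>CC[CH2:8][N:5](C)C.[CH2:6]=[CH2:2]`. The step drawn here, read from left to right, is an alpha',beta elimination of a free ammonium ylide over five centres, the ylide carbon taking the beta hydrogen, giving an alkene and a tertiary amine.

H2-C8 is the new bond. H2-C2 breaks and C6-N5 breaks, while C2-C6 rises to a double bond. The left side of the drawing is a single molecule, `CC[CH-:8][N+:5](C)(C)[CH2:6][CH3:2]`, neutral overall, with a formal plus charge on N5 and a formal minus charge on C8. Two methyl groups sit on N5, and an ethyl group sits on C8. C6 and C2 make up the ethyl group on N5, with C6 as its nitrogen-bound carbon and C2 as the methyl end that carries H2. The right side holds two separate molecules, and neither carries a formal charge. One is the amine `CC[CH2:8][N:5](C)C`, in which C8 is the methylene carbon attached to N5 in a propyl chain. The other is ethene, `[CH2:6]=[CH2:2]`, built from C6 and C2 alone.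

The class is one in which one molecule becomes two; a single level serves throughout, B3LYP-D3(BJ)/def2-SVP in the gas phase, for geometries and harmonic frequencies too; for both reaction energies the reactant side's energy is taken off the product side's: a difference between the separate, relaxed molecules of the two sides; each species counts as an ideal gas at 1 atm, 298.15 K. A correction of -13.8 kcal/mol leads from this step's reaction energy of -40.0 kcal/mol in electronic energy to -53.8 kcal/mol in free energy. -11.9 kcal/mol is the entropy term by itself: splitting one molecule into two trades vibration for translation and rotation; the remaining -1.9 kcal/mol of the correction comes from zero-point energy and thermal enthalpy. Over 8,144 computed steps of every class in which one molecule becomes two (up to 24 non-hydrogen atoms), around a median of -15.1 kcal/mol, four in five of the corrections lie from -17.1 kcal/mol to -13.3 kcal/mol; a step of an unknown class can go by this: take 15.1 kcal/mol off its electronic reaction energy, give or take 2.0 kcal/mol. The margin is too narrow for some kinds of splitting, though, which take off about 18 kcal/mol. Counting this class alone, 34 steps give a median correction of -14.8 kcal/mol, four in five between -15.4 kcal/mol and -14.6 kcal/mol; the step told here stands over that range. To estimate the reaction energy in free energy of a further step of this class, take 14.8 kcal/mol off its electronic reaction energy and allow 0.6 kcal/mol (how far that range reaches from its median); it is the correction's spread that the margin measures: how accurate the reaction energy is at this level is another matter. On this step the coarser rule gives -55.1 kcal/mol against -53.8 kcal/mol computed: 1.3 kcal/mol apart, inside the coarser rule's margin of 2.0 kcal/mol. The class's rule on this step: -40.0 kcal/mol less 14.8 kcal/mol gives -54.8 kcal/mol, 1.0 kcal/mol from the computed -53.8 kcal/mol, outside the class's margin of 0.6 kcal/mol; on this step the class's rule is the closer of the two.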